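The reaction as drawn for the first member is `Cl[C:2]1=[CH:3]C[CH:4]=[CH:8]1.FC(F)[CH:5]=[O:9]>>FC(F)[C@H:5]1[C@H:3]2C[C@H:4]([CH:8]=[C:2]2Cl)[O:9]1`. The diene is `Cl[C:2]1=[CH:3]C[CH:4]=[CH:8]1`, with its chlorine on C2, next to C3. The aldehyde carbon C5 carries a difluoromethyl group, and that group stands directly on an atom that takes a new bond. The second member keeps the diene and uses `[O:9]=[CH:5]c1ncco1`, with an oxazol-2-yl group on C5.

Which bonds must change? C3-C5 forms and C4-O9 forms. In the drawn product C2-C3, C4-C8 and C5-O9 drop to single bonds, and C2-C8 rises to a double bond.

What should the swap on C5 do? The forecaster reasoned that this group would decide most of the barrier. The difluoromethyl group should pull density away from C5 and leave that carbon ready to accept the bond from C3. The oxazol-2-yl group would stabilise the starting aldehyde by conjugation, and that conjugation would be partly lost at the transition state. The forecaster concluded that the difluoromethyl member would have the lower barrier, and it also guessed a size for the gap.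

The level is ωB97M-V/def2-TZVP//B3LYP-D3(BJ)/def2-SVP in the gas phase, the energies are given in electronic energy and a barrier is counted from the separated molecules, unless something else is named. Each member's transition state is the exo one; the endo paths are not compared here. On the order of the two barriers, the blind forecast that the difluoromethyl member would have the lower barrier holds: the barrier in electronic energy above the separated molecules at ωB97M-V/def2-TZVP//B3LYP-D3(BJ)/def2-SVP in the gas phase for the oxazol-2-yl member, 17.1 kcal/mol, is higher than that for the difluoromethyl member, 13.4 kcal/mol. The blind forecast of 2.0 kcal/mol for the gap by which the difluoromethyl member would lie below the other, both barriers taken in electronic energy above the separated molecules at ωB97M-V/def2-TZVP//B3LYP-D3(BJ)/def2-SVP in the gas phase, came out 1.7 kcal/mol too small, which counts as a hit.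

What does the calculation give for the effect of the group? Between the two members, the barrier in electronic energy above the separated molecules at ωB97M-V/def2-TZVP//B3LYP-D3(BJ)/def2-SVP in the gas phase of the oxazol-2-yl member lies 3.7 kcal/mol above that of the difluoromethyl member.

How far has each bond come at the two transition states? By bond order is meant the Wiberg bond order in the IAO basis, by charge the IAO charge, at B3LYP-D3(BJ)/def2-SVP. The bond at C5, the carbon that carries the group, is the one to look at next, along with the charges on its two atoms. The two members are about the same in the share of its change in bond order that C3-C5 has made, the charge on C3 and the charge on C5, all at the transition state.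

And the other new bond? O9 is joined to C5, and its bond to C4 closes the new ring. The share of its change in bond order that C4-O9 has made at the transition state of the oxazol-2-yl member, 41%, is larger than that at the transition state of the difluoromethyl member, 28%. Within one member, at the transition state of the difluoromethyl member, C3-C5 is further along than C4-O9. Taking both members, the transition state is central in both members.

What charge sits on the oxygen? Here, the charge on O9 at the transition state of the difluoromethyl member, -0.50 e, is more negative than that at the transition state of the oxazol-2-yl member, -0.45 e.

Where does the step end? The reaction energy in electronic energy between the separate, relaxed molecules of the two sides at ωB97M-V/def2-TZVP//B3LYP-D3(BJ)/def2-SVP in the gas phase for the oxazol-2-yl member, -13.6 kcal/mol, is higher than that for the difluoromethyl member, -18.7 kcal/mol.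

What do the barriers look like from the geometry calculations? For this pair, the barrier in electronic energy above the separated molecules at B3LYP-D3(BJ)/def2-SVP in the gas phase for the difluoromethyl member, 7.7 kcal/mol, is lower than that for the oxazol-2-yl member, 14.0 kcal/mol.

Does the share of change made by C4-O9 go along with the barrier here?

In this pair the lower barrier in electronic energy above the separated molecules at ωB97M-V/def2-TZVP//B3LYP-D3(BJ)/def2-SVP in the gas phase goes with the smaller share of its change in bond order that C4-O9 has made at the transition state.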